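`C[C:6](C)=[S+:5][O-:3].C[C:4]#[C:8]c1ccccc1F`

A ring of five reacting atoms, C6, S5, O3, C4 and C8, stands at the saddle point of the reaction `C[C:6](C)=[S+:5][O-:3].C[C:4]#[C:8]c1ccccc1F>>C[C:6]1(C)[S:5][O:3][C:4](C)=[C:8]1c1ccccc1F`. One of the two starting molecules is the sulfine `C[C:6](C)=[S+:5][O-:3]`. It is drawn as a chain of three atoms: C6 carries two methyl groups and is joined by a double bond to S5, S5 bears a formal positive charge, and O3 bears a formal negative charge. The other starting molecule is the alkyne `C[C:4]#[C:8]c1ccccc1F`. Its triple bond joins C4, which carries a methyl group, to C8, which carries a phenyl ring with a fluorine atom ortho to the point of attachment.

The chain has C6 and O3 as its two ends, and the triple bond offers C4 and C8. Each end of the chain takes one alkyne carbon as drawn: C6-C8 forms between the carbon with the two methyl groups and the carbon with the aryl group, and O3-C4 forms between the oxygen and the carbon with the methyl group. Two bonds therefore form in this step. C6-S5 drops to a single bond, and C8-C4 drops to a double bond. The two formal charges of the sulfine are absent from the drawn product `CC1=C(c2ccccc2F)C(C)(C)SO1`, a neutral five-membered ring. In that ring, sulfur has one single bond to carbon and one to oxygen, the carbon with the two methyl groups is saturated, and the remaining double bond bears the methyl group at one end and the aryl group at the other. The fluorinated aryl ring takes part in none of these bond changes and stands on the new double bond as a substituent.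

Each number in a solvent rests on single points at the gas-phase geometries, in electronic energy at B3LYP-D3(BJ)/def2-SVP, and is set against the gas phase; the barrier is counted from the complex of the two partners; up to 0.5 kcal/mol counts as about the same. The calculation finds for this step a barrier of 24.1 kcal/mol in the gas phase. In acetonitrile the conductor-like model raises the barrier by 1.8 kcal/mol and SMD raises it by 1.6 kcal/mol. In toluene the conductor-like model raises the barrier by 0.9 kcal/mol and SMD raises it by 0.7 kcal/mol. Of the two solvents in the conductor-like model, acetonitrile gives the higher barrier, by 0.9 kcal/mol. By charge is meant the IAO charge. The labelled atoms are C6, S5 and O3 of the sulfine and C4 and C8 of the alkyne as drawn; at them C6-C8 and O3-C4 form, C6-S5 drops to a single bond and C8-C4 drops to a double bond. The labelled atoms bear 0.32 e less charge, whatever its sign, at the transition state than at the reactant end of the path. Of every 100 steps computed alike whose labelled atoms bear over 0.10 e less charge, signs aside, at the transition state, acetonitrile in the conductor-like model lowers the barrier in 31, leaves it about the same in 35 and raises it in 34: this step is one of the 34 with the higher barrier; in SMD acetonitrile raises this step's barrier.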